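The bonds to be made and broken are named here by the labels of the reaction as drawn: `Fc1ccccc1[C:2]#[N+:8][O-:9].C[C:6](F)=[CH2:7]>>C[C@@:6]1(F)[C:2](c2ccccc2F)=[N:8][O:9][CH2:7]1`. As drawn, from left to right, this step is a 1,3-dipolar cycloaddition of a nitrile oxide to an alkene.

Two bonds form, C2-C6 and O9-C7. As drawn, no bond between the labelled atoms breaks. C6-C7, a double bond in the alkene, drops to a single bond. C2-N8, drawn as a triple bond in the nitrile oxide, stands as a double bond in the product. O9-N8 is drawn as a single bond on both sides of the arrow, and the formal charges at its two ends in the nitrile oxide, positive on N8 and negative on O9, are absent from the product.

The nitrile oxide `[O-:9][N+:8]#[C:2]c1ccccc1F` has its carbon, C2, attached to a benzene ring. That ring carries one fluorine atom, in the ortho position: on the ring carbon next to the one bonded to C2. C2 bears no hydrogen. Its neighbours are that ring carbon and N8, and N8 is bonded in turn to the terminal atom O9.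

The alkene `[CH2:7]=[C:6](C)F` has two unlike ends. C6 bears a methyl group and a fluorine atom. C7 is a methylene end, with two hydrogens and no other group. The new bond from C2 reaches the carbon that bears fluorine and methyl, and the new bond from O9 reaches the methylene end. The two partners thus bring two fluorine atoms into the step: one directly on the reacting atom C6, the other on the aryl ring attached to C2.

The product `C[C@:6]1(F)[CH2:7][O:9][N:8]=[C:2]1c1ccccc1F` contains a ring of five atoms, which runs C2, N8, O9, C7, C6 and back to C2. In that ring C2 keeps its fluorinated aryl ring. C7 is a methylene group between O9 and C6. C6 carries four different groups, namely methyl, fluorine, C2 and C7, and is drawn with one defined configuration.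

At the saddle point the reacting atoms form a ring of five atoms.

Energies are electronic, at B3LYP-D3(BJ)/def2-SVP in the gas phase, counted from the complex of the two partners; how far a bond has come means the share made of its change in Wiberg bond order between the path's two ends. This step's barrier is 21.6 kcal/mol and its reaction energy -30.4 kcal/mol. The saddle point in numbers: C2-C6 2.19 Å (bond order 0.32) and O9-C7 2.24 Å (bond order 0.27). 31%: so far, on the mean, the two forming bonds have come at the saddle point; over 1,461 steps of the class, computed alike, the median is 26%, and the middle eight tenths run from 21% to 31%: this step lies at the upper edge of that span, within a point of its end. These steps split at their median reaction energy, -34.6 kcal/mol: the more downhill half has its saddle points at a median of 24%, the other half at 29%: in this class the bonds have come less far at the saddle points of the more downhill steps; this step is of the less downhill half. Three classes computed alike, in the order of their median reaction energies, each with that median and with the median of how far the bonds have come at its saddle points: this step's own class, 1,461 steps: -34.6 kcal/mol, 26%; 68 steps of the kind a [2+2] cycloaddition of two ketenes to a cyclobutane-1,3-dione: -27.8 kcal/mol, 39%; 632 steps of the kind an electrocyclic ring opening of a cyclobutenone to a vinylketene: -1.5 kcal/mol, 59%. In this step's class the bonds have come within 5 points of the class's median in eight of ten or more of the steps: so much to allow for on a next step of the class; less far the more downhill that next step is. For steps of this kind the more reliable ωB97M-V/def2-TZVP puts the reaction energy about 10 kcal/mol lower than B3LYP-D3(BJ)/def2-SVP does, which would make it about -40 kcal/mol for this step. At ωB97M-V/def2-TZVP the median reaction energy for this step's class would be about -45 kcal/mol in place of -34.6 kcal/mol.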